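How high is the barrier for this step, and how long is the forming bond at its transition state?

Start with the drawing: `O=C(NC[C@@H]1CC(Br)=NO1)[C@@H]1C[C@@H](NC(=O)[C:3]2CCC2)CN1C(=O)OCc1cnc2ccccc2c1.O=S(=O)(c1ccccc1)[CH:2]=[CH2:6]>>O=C(NC[C@@H]1CC(Br)=NO1)[C@@H]1C[C@@H](NC(=O)[C:3]2([CH2:6][CH:2]S(=O)(=O)c3ccccc3)CCC2)CN1C(=O)OCc1cnc2ccccc2c1`. C3 is a ring carbon of the cyclobutane in the substrate, and it carries the amide carbonyl. In the phenyl vinyl sulfone, C2 carries the sulfonyl group, while C6 is the methylene end of the alkene. Between the two sides, C3-C6 forms and C6-C2 turns into a single bond. In the product the unpaired electron sits on C2.

The step is an attack of a carbon radical on an alkene that bears an acceptor group.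

From the structures alone, the forecaster reasoned that the sulfone should lower the acceptor orbital of the alkene. The forecaster judged the radical at C3 to be fairly nucleophilic. It reasoned that delocalisation into the amide carbonyl would add to the barrier. It argued that the cyclobutane ring would leave the radical ready to form a new sigma bond. The forecaster thought the addition should be clearly exothermic, so the transition state should be early. It concluded that the forming bond should remain long. The forecaster expected free energy to add to the electronic barrier because soft motions would be lost at the saddle point.

Now look at the saddle point itself. The optimised saddle point shows a C3-C6 distance of 2.20 Å at the saddle and a C6-C2 distance of 1.36 Å in the transition state. On the forming bond, the forecast of 2.29 Å for C3-C6 proved 0.09 Å too long. For comparison, the reactant side shows C6-C2 measuring 1.32 Å at the reactant end. The product side has a C6-C2 separation of 1.48 Å at the product end and a C3-C6 distance of 1.55 Å in the path's last minimum.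

That leaves the energy question. The energies and structures are those of a neural network potential, OrbMol v2. For the numbers below, barriers start from the two partners' complex, as gas-phase free energy (low modes after Grimme, 1 atm and 298 K). The calculation arrives at a barrier that comes to 7.6 kcal/mol. As for the height, the blind forecast of 9.0 kcal/mol for the barrier came out 1.4 kcal/mol too high. The step closes with a reaction energy of -14.8 kcal/mol from one end of the path to the other. The start is one located arrangement of the partners, in one conformer, which need not be the lowest. The potential imitates ωB97M-V/def2-TZVPD.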